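In the step `Br[c:7]1o[cH:2][cH:1][cH:4]1.COC(=O)C[CH:3]=[O:8]>>COC(=O)C[C@@H:3]1[C@@H:2]2O[C@@:7](Br)([CH:4]=[CH:1]2)[O:8]1`, the structures as drawn already say which groups sit where. On the furan ring the bromine stands on C7, a carbon bonded to the ring oxygen, and C2, the other carbon bonded to that oxygen, carries a hydrogen. In the aldehyde, C3 carries a hydrogen and the doubly bonded O8, and a methylene links C3 to the ester group. As drawn, from left to right, this step is a hetero-Diels-Alder reaction of a diene with a heterodienophile. Two bonds form: C2-C3 forms between a ring carbon and the aldehyde carbon, and C7-O8 forms between the bromine-bearing carbon and the aldehyde oxygen. C3-O8 drops to a single bond. Within the furan, C2-C1 and C4-C7 each drop to a single bond, and C1-C4 rises to a double bond.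

The saddle point and the minima on both sides were optimised at B3LYP-D3(BJ)/def2-SVP, and every other level here is a single point on those geometries. At the saddle point the reacting atoms form a ring of six atoms, and the transition state is exo. Three questions stay open. How high does the saddle point stand at the level of its own geometry? What does each other level do to that barrier? And what sign does the reaction energy carry at each level? Unless something else is named, barriers are counted from the separated molecules and given in electronic energy, in the gas phase, at B3LYP-D3(BJ)/def2-SVP.

The shifts come ahead of the barriers themselves, and the dispersion term opens the account. At B3LYP-D3(BJ)/def2-SVP, in electronic energy, the D3(BJ) dispersion term lowers the barrier, counted from the separated molecules, by 9.3 kcal/mol. The next single point carries another basis set. With B3LYP-D3(BJ)/def2-SVP as the reference, B3LYP/6-31G(d)//B3LYP-D3(BJ)/def2-SVP gives a barrier, counted from the separated molecules, that is 7.9 kcal/mol higher, in electronic energy in the gas phase (this shift includes the effect of dropping the dispersion correction). The following one keeps that basis set and carries another method. With B3LYP-D3(BJ)/def2-SVP as the reference, M06-2X/6-31G(d)//B3LYP-D3(BJ)/def2-SVP moves the barrier, counted from the separated molecules, by no more than 0.2 kcal/mol, in electronic energy in the gas phase: the two values count as about the same. The remaining single point differs from both in its basis set. With B3LYP-D3(BJ)/def2-SVP as the reference, ωB97M-V/def2-TZVP//B3LYP-D3(BJ)/def2-SVP gives a barrier, counted from the separated molecules, that is 2.3 kcal/mol higher, in electronic energy in the gas phase.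

Now the barriers themselves, with the levels in the same order. The reference is a barrier of 20.9 kcal/mol above the separated molecules, in electronic energy at B3LYP-D3(BJ)/def2-SVP in the gas phase. Taking away the dispersion term leaves a barrier of 30.2 kcal/mol above the separated molecules, in electronic energy at B3LYP/def2-SVP//B3LYP-D3(BJ)/def2-SVP in the gas phase. The next single point shows a barrier of 28.8 kcal/mol above the separated molecules, in electronic energy at B3LYP/6-31G(d)//B3LYP-D3(BJ)/def2-SVP in the gas phase. The one after it shows a barrier of 20.7 kcal/mol above the separated molecules, in electronic energy at M06-2X/6-31G(d)//B3LYP-D3(BJ)/def2-SVP in the gas phase. The remaining single point gives a barrier of 23.2 kcal/mol above the separated molecules, in electronic energy at ωB97M-V/def2-TZVP//B3LYP-D3(BJ)/def2-SVP in the gas phase.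

The two sides of the reaction remain, with the product `COC(=O)C[C@H]1O[C@]2(Br)C=C[C@H]1O2` set against the separated reactants and the levels again in that order. The reference comes with a reaction energy that comes to 1.1 kcal/mol between the separate, relaxed molecules of the two sides, in electronic energy at B3LYP-D3(BJ)/def2-SVP in the gas phase. Taking away the dispersion term leaves a reaction energy that comes to 8.2 kcal/mol between the separate, relaxed molecules of the two sides, in electronic energy at B3LYP/def2-SVP//B3LYP-D3(BJ)/def2-SVP in the gas phase. The next single point shows a reaction energy that comes to 5.4 kcal/mol between the separate, relaxed molecules of the two sides, in electronic energy at B3LYP/6-31G(d)//B3LYP-D3(BJ)/def2-SVP in the gas phase. The one after it shows a reaction energy that comes to -7.0 kcal/mol between the separate, relaxed molecules of the two sides, in electronic energy at M06-2X/6-31G(d)//B3LYP-D3(BJ)/def2-SVP in the gas phase. The remaining single point gives a reaction energy that comes to -3.7 kcal/mol between the separate, relaxed molecules of the two sides, in electronic energy at ωB97M-V/def2-TZVP//B3LYP-D3(BJ)/def2-SVP in the gas phase.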